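Student: How do I work out, from the drawings alone, how high the barrier of this step is and where its transition state lies?

The problem as it is set reads like this. Two alkenes, `C=C(C)C` and `C=C(C)N`, give one molecule, `C=C(C)CC(C)(C)N`, in the step `C[C:4](=[CH2:2])[CH3:3].C[C:1](N)=[CH2:6]>>C[C:1](N)([CH3:6])[CH2:2][C:4](C)=[CH2:3]`. How high is the barrier, and what kind of transition state does the step have? For the convention of the answer, the level is B3LYP-D3/TZVP in the gas phase and the energies are given in electronic energy, unless something else is named; a barrier is counted from the separate reactants, each as the data set optimised it on its own. Bond orders and charges are ours, at B3LYP-D3(BJ)/def2-SVP on the geometries of the RGD1 data set; the energies are that set's own, at B3LYP-D3/TZVP; the set assigned the saddle point to this reaction with a trained classifier, and it reports no path followed from it at a DFT level.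

Let us begin with the drawings. In the reactants C4 is doubly bonded to C2 and carries the methyl carbon C3, and H3 is one of the hydrogens on C3. In the other reactant C1 bears a methyl group and the amino group, and it is doubly bonded to the methylene carbon C6. In the product C1 is bonded to C2, and the former H3 is found on C6. So two new bonds are needed: C1-C2 forms and C6-H3 forms. One old bond goes: C3-H3 breaks. The double bonds are redrawn as well. C3-C4 rises to a double bond, C4-C2 drops to a single bond, and C1-C6 drops to a single bond. Count the atoms involved, C1, C2, C4, C3, H3 and C6, and you find a ring of six atoms at the transition state.

Now the height. The forecaster reasoned that the amino group would leave the pi bond of its alkene rich in electrons, and it thought this a poor electronic partner for a hydrogen arriving at C6. It also argued that C1 would end up with four substituents other than hydrogen. For both reasons the forecaster expected a high barrier, as for two unactivated partners. The calculation gives a 37.0 kcal/mol barrier in electronic energy at B3LYP-D3/TZVP in the gas phase (above the separate reactants, each as the data set optimised it on its own). On this height: the blind forecast of 38.0 kcal/mol for the barrier in electronic energy at B3LYP-D3/TZVP in the gas phase (above the separate reactants, each as the data set optimised it on its own) was 1.0 kcal/mol too high, which counts as a hit.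

What lies on the other side? For the product the calculation gives a reaction energy of -13.9 kcal/mol in electronic energy at B3LYP-D3/TZVP in the gas phase (between the molecules of the two sides, each as the data set optimised it on its own). For the way back it gives a reverse barrier in electronic energy at B3LYP-D3/TZVP in the gas phase (above the product as the data set optimised it on its own) that comes to 50.9 kcal/mol.

Next, where is the hydrogen at the saddle point? The forecaster pictured H3 roughly in the middle between its two carbons. It expected the forming bond to be somewhat longer than the breaking one, because it judged the product to be only mildly favoured. The geometry shows C6-H3 at 1.31 Å and C1-C2 at 2.50 Å and C3-H3 at 1.51 Å at the transition state. On the forming bond to hydrogen: the forecast of 1.42 Å for C6-H3 was 0.11 Å too long, which counts as a hit. On the breaking one: the forecast of 1.38 Å for C3-H3 was 0.13 Å too short, which counts as a hit. The guess that the forming bond would be the longer one did not hold, however: C6-H3 is shorter than C3-H3.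

Lengths of different kinds of bond are hard to set side by side, and bond orders help here. A word on definitions: the bond orders are of Wiberg's kind, in the IAO basis and the charges are IAO charges, at B3LYP-D3(BJ)/def2-SVP on the data set's geometries. On how far each bond has come: C3-H3 has made 62% of its change in bond order at the transition state, and C6-H3 has made 58% of its change in bond order. For the carbon-carbon bond, C1-C2 has made 28% of its change in bond order. On these two forming bonds: C6-H3 is further along than C1-C2 at the transition state. As a measure of the whole ring the calculation gives a synchronicity of 0.78 at the transition state.

That leaves the second question of the problem, the position of the transition state. Here on average the three forming and breaking bonds stand at 49% of their change in bond order at the transition state, and this is a central transition state.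

In short: a barrier of 37.0 kcal/mol in electronic energy at B3LYP-D3/TZVP in the gas phase (above the separate reactants, each as the data set optimised it on its own); a central transition state.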